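The forecaster had the drawn structures, the list of bonds that change and the question put to it, and it saw no number from the calculation. The step on the page is this: `[C:4](C)([O:6][c:10]1[cH:2][c:9]2c(=O)c(coc2c(c1C)C)-c1ccc(c(O)c1)O)(C)[CH:3]=[CH2:1]>>[CH:3](=[C:4](C)C)[CH2:1][C@@H:2]1[c:9]2c(occ(-c3cc(O)c(cc3)O)c2=O)C(=C([C:10]1=[O:6])C)C`. Read left to right, the step is the Claisen rearrangement of an allyl aryl ether. In the reactant, O6 ties ring carbon C10 to C4, and C4 carries two methyl groups and the vinyl group made of C3 and C1. C10 has C2 as a neighbour, a ring carbon with one hydrogen, and C2 is bonded to the ring-fusion carbon C9. In the product, C1-C2 forms and C4-O6 breaks. C1-C3 drops to a single bond, C3-C4 becomes a double bond and O6-C10 turns into a double bond. C10 is a ketone carbon in the product, and the chain ends in the two methyl groups on C4.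

The forecaster reasoned that losing the benzene ring would make the barrier high. The forecaster thought the two methyl groups on C4 were the feature to watch. It reasoned that they would make C4 a tertiary center stabilized by the allyl unit, with a weak bond to O6. C4 could then carry part of a positive charge at the saddle point. The ring fragment holding O6 should carry the matching negative charge, and the forecaster argued that the carbonyl of the fused ring would make it a better leaving group. The forecaster expected the breaking of the carbon-oxygen bond to outrun the making of the new carbon-carbon bond. It pictured a transition state with both partners far apart. The carbon-oxygen bond should be stretched beyond its usual length in the unsubstituted ether, and the forming bond should be long. The forecaster judged that the methyl groups would put the barrier below that of the parent allyl aryl ether. The forecaster assumed that C2 would offer little hindrance to attack, with only a hydrogen on it.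

Now to the calculation. The origin of both energies and geometries is a neural network potential named OrbMol v2. Barriers start from the minimum at the start of the path, in gas-phase electronic energy. The energy balance of the step comes to a 1.8 kcal/mol reaction energy from the first minimum to the last. The rearrangement faces a barrier that comes to 31.3 kcal/mol, and the blind forecast of 29.0 kcal/mol for the barrier came out 2.3 kcal/mol too low. The barrier is that of one starting conformer.

Next, the bonds themselves. GFN2-xTB gave the bond orders, of Wiberg's kind. The saddle point has a C1-C2 bond order of 0.33 at the transition state and a C4-O6 bond order of 0.27. Around the ring carbons it shows a C10-C2 bond order of 1.22, a C2-C9 bond order of 1.22 and an O6-C10 bond order of 1.44. In the allyl chain it shows a C3-C4 bond order of 1.40 and a C1-C3 bond order of 1.49.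

The distances come last. The ether bond in the reactant has C4-O6 at 1.46 Å in the path's first minimum. The saddle point has a C4-O6 length of 2.11 Å at the transition state. The forecast of 2.32 Å for C4-O6 ended up 0.21 Å too long. The new bond in the product has C1-C2 measuring 1.56 Å in the path's last minimum. At the saddle point the same pair of carbons shows a C1-C2 length of 2.17 Å at the transition state; the guess of 2.48 Å for C1-C2 lay 0.31 Å too long. The potential mimics ωB97M-V/def2-TZVPD. The energy of the saddle point was lowered by three tenths of a kcal/mol, to match DFT on similar steps.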